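In `O=[C:4]1[CH2:3][C@:6](c2ccccc2)(C2CC2)[O:7]1>>O=[C:4]=[O:7].c1ccc([C:6](C2CC2)=[CH2:3])cc1`, the bonds to be broken are C3-C4 and C6-O7, and the bonds that rise to double bonds are C3-C6 and O7-C4. As drawn, from left to right, this step is a loss of carbon dioxide from a beta-lactone ([2+2] cycloreversion to an alkene).

The reactant is a single neutral molecule built on a four-membered ring. Around that ring stand the carbonyl carbon C4, the methylene carbon C3, the quaternary carbon C6 and the ring oxygen O7, which is bonded to both C4 and C6. Beyond its two ring bonds, C4 carries a double bond to an oxygen outside the ring, and this oxygen bears no label. C3 bears two hydrogens and no other substituent. C6 bears a phenyl group and a cyclopropyl group beyond its ring bonds to C3 and O7, and it is a stereocentre, drawn with one defined configuration. The phenyl ring and the three-membered ring are untouched by the bond changes as drawn, and both appear intact on the right-hand side.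

That side shows two neutral molecules. One is carbon dioxide, `O=[C:4]=[O:7]`, in which C4 now bears two double bonds to oxygen, one of them to O7. The other is the alkene `[CH2:3]=[C:6](c1ccccc1)C1CC1`, whose new double bond joins C3, now a methylene end with its two hydrogens, to C6, which now bears the phenyl and cyclopropyl groups and has three neighbours in all, so it is a stereocentre no longer.

Gas phase, electronic energies, barriers from the reactant at its lowest located minimum; the geometries come from B3LYP-D3(BJ)/def2-SVP. The barrier of this step: 29.6 kcal/mol at B3LYP-D3(BJ)/def2-SVP; 35.1 kcal/mol at ωB97M-V/def2-TZVP; the move, +5.5 kcal/mol. The 166 steps of its class computed alike show +6.4 kcal/mol in the median for that change, eight of ten between +4.3 kcal/mol and +8.0 kcal/mol: this step lies inside that span. In eight of ten or more of these steps the class's median, added to the barrier at B3LYP-D3(BJ)/def2-SVP, gave the barrier at ωB97M-V/def2-TZVP to within 2.1 kcal/mol: on a next step of the class computed alike allow for that much. For this step too the sum came within the allowance: 36.0 kcal/mol, 0.9 kcal/mol from its barrier at ωB97M-V/def2-TZVP.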